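`CCC[NH2+:5][BH3-:6].C1C[C:4](=[O:8])C1`

Start with what sits on the atoms that matter. In the first molecule, N5 carries a propyl chain, its hydrogen H5 and a second hydrogen, and it is bonded to B6. N5 bears a formal plus charge and B6 a formal minus charge, and B6 carries three hydrogens, one of them H6. The second molecule is a four-membered ring of carbons. One of those carbons, C4, holds the oxygen O8 as a carbonyl group.

Here is the reaction as drawn: `CCC[NH2+:5][BH3-:6].C1C[C:4](=[O:8])C1>>CCC[NH:5][BH2:6].C1C[CH:4]([OH:8])C1`. The step drawn here, read from left to right, is a transfer of two hydrogens from an amine borane to a carbonyl group.

Which bonds must change? Read it off the two sides. H5 moves from N5 to O8, and H6 moves from B6 to C4. So H5-N5 and B6-H6 break, while H5-O8 and H6-C4 form. C4-O8 drops to a single bond.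

Where does the geometry come from? The saddle point and the minima on both sides were optimised at B3LYP-D3(BJ)/def2-SVP, and every other level you meet today is a single point on those geometries. Two questions are open. How high is the barrier, and how far does the number differ from level to level?

Unless the sentence names something else, read every energy as electronic energy at B3LYP-D3(BJ)/def2-SVP in the gas phase and every barrier as measured from the separated molecules. Take the geometry's own level to begin with. The calculation arrives at a 1.9 kcal/mol barrier at B3LYP-D3(BJ)/def2-SVP in the gas phase, in electronic energy, above the separated molecules. For the whole step, it finds a -16.0 kcal/mol reaction energy at B3LYP-D3(BJ)/def2-SVP in the gas phase, in electronic energy, between the separate, relaxed molecules of the two sides.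

And if you count from the two partners once they have come together? Then you have a 15.0 kcal/mol barrier at B3LYP-D3(BJ)/def2-SVP in the gas phase, in electronic energy, above the complex of the two partners. Counted from the complex of the two partners the barrier in electronic energy at B3LYP-D3(BJ)/def2-SVP in the gas phase is 13.1 kcal/mol higher than counted from the separated molecules. One caution: in a basis of this size each partner borrows the other's basis functions once the two are close, which lowers the complex and the transition state by a few kcal/mol against the separated molecules (basis-set superposition).

Now leave the dispersion term out and keep the basis set. What do you get? On those geometries you now find an 8.0 kcal/mol barrier at B3LYP/def2-SVP//B3LYP-D3(BJ)/def2-SVP in the gas phase, in electronic energy, above the separated molecules. Beside it stands a -15.9 kcal/mol reaction energy at B3LYP/def2-SVP//B3LYP-D3(BJ)/def2-SVP in the gas phase, in electronic energy, between the separate, relaxed molecules of the two sides. At B3LYP-D3(BJ)/def2-SVP, in electronic energy, the D3(BJ) dispersion term lowers the barrier, counted from the separated molecules, by 6.1 kcal/mol.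

One level remains, ωB97X-D/6-311+G(d,p), with another functional and another basis set. What does it give? Here you find a 6.4 kcal/mol barrier at ωB97X-D/6-311+G(d,p)//B3LYP-D3(BJ)/def2-SVP in the gas phase, in electronic energy, above the separated molecules. For the whole step there is a -17.4 kcal/mol reaction energy at ωB97X-D/6-311+G(d,p)//B3LYP-D3(BJ)/def2-SVP in the gas phase, in electronic energy, between the separate, relaxed molecules of the two sides. From B3LYP-D3(BJ)/def2-SVP to ωB97X-D/6-311+G(d,p)//B3LYP-D3(BJ)/def2-SVP the barrier, counted from the separated molecules, rises by 4.5 kcal/mol; both barriers are in electronic energy in the gas phase.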